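What a forecaster could see in this case is limited to the drawn structures, the bonds that change, the level, the medium and the question asked. No energy, length or computed geometry of the step was available to it. The step as drawn is `CC(C)c1cc([c:4]([cH:1][c:2]1O)O)CC[C@@H]1C(CCCC1(C)C)=O.[CH3:5]>>CC1(CCCC(=O)[C@H]1CCC1=CC(C(C)C)=[C:2](O)[C@@H:1]([CH3:5])[C:4]1O)C`.

The change drawn is an attack of a small carbon radical on a carbon of a six-membered aromatic ring.

In the substrate, C1 carries a hydrogen and stands between C2 and C4, each of which bears a hydroxyl group. An isopropyl group sits on the ring carbon next to C2, and the ring carbon next to C4 carries a two-carbon chain ending in a six-membered ketone ring. The methyl radical supplies C5, and C1-C5 is the bond that forms. In the product, C1 is a saturated ring carbon bearing hydrogen and C5, C4-C1 and C1-C2 are drawn as single bonds, and the radical centre is drawn at C4.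

The forecaster expected a clearly exothermic step, and it expected an early transition state with a long forming bond. The forecaster pictured the unpaired electron spread over C2, C4 and the ring carbon para to C1. The oxygen lone pairs of both hydroxyl groups should then stabilise the developing radical. The forecaster concluded that this placement should bring the barrier below that of plain benzene. The forecaster thought the methyl radical nearly neutral, so polar effects should add little. The forecaster thought the activated position should keep C1-C5 long at the saddle point.

Energies come next. Gas-phase electronic energy is meant, measured from the isolated molecules, unless noted. Both geometries and energies are those of OrbMol v2, a neural network potential.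

The step comes with a -18.7 kcal/mol reaction energy between the separated, relaxed molecules of the two sides. The addition at C1 has a 7.4 kcal/mol barrier; the blind forecast of 7.5 kcal/mol for the barrier lay 0.1 kcal/mol too high. The path was traced from a single starting conformer.

Two ring bonds flank the attacked carbon, and the geometry turns to them now. The computation finds C4-C1 measuring 1.39 Å at the path's start and C1-C2 measuring 1.38 Å at the reactant end. Then come C4-C1 measuring 1.41 Å at the transition state and C1-C2 measuring 1.41 Å at the saddle point. The computed product structure has C4-C1 measuring 1.50 Å at the path's product end and C1-C2 measuring 1.50 Å at the product end of the path, beside C1-C5 at 1.54 Å at the product end. The remaining question concerns the forming bond, with a C1-C5 distance of 2.19 Å at the transition state; the guess of 2.31 Å for C1-C5 lay 0.12 Å too long. The potential mimics ωB97M-V with def2-TZVPD. The energy of the separated reactants was raised by four tenths of a kcal/mol, a correction fitted to DFT on related steps.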